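What happens to the labelled atoms in `O=[C:4]1[CH:1]=[C:8](C(F)F)[C@H:9]1Cl>>O=[C:4]=[CH:1]/[C:8](C(F)F)=[CH:9]/Cl`, and how high is the barrier of this step among the steps of its class?

The groups on and next to the reacting atoms can be read straight off the drawing. C9 bears a chlorine atom and one hydrogen, and it is the one stereocentre of the reactant `O=[C:4]1[CH:1]=[C:8](C(F)F)[C@H:9]1Cl`. C8, its neighbour in the ring, bears the difluoromethyl group and no hydrogen. C1 bears one hydrogen, and C4 bears the carbonyl oxygen as its only substituent outside the ring. The reactant holds a four-membered ring of carbon atoms, closed in the order C4, C1, C8, C9, with a double bond between C1 and C8 and single bonds on the other three sides.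

As drawn, from left to right, this step is an electrocyclic ring opening of a cyclobutenone to a vinylketene.

One bond breaks: C4-C9, the ring bond between the carbonyl carbon and the carbon that bears chlorine. With C4-C9 gone the ring is open, and the four carbon atoms form a chain running C4, C1, C8, C9. Three other bonds change their order along that chain. C4-C1 rises to a double bond. C1-C8 drops to a single bond. C8-C9 rises to a double bond. The carbon-chlorine bond, the carbon-oxygen bond and the bonds within the difluoromethyl group stand on neither side of this list of changes. In the product `O=[C:4]=[CH:1]/[C:8](C(F)F)=[CH:9]/Cl` C4 bears double bonds on both sides, to oxygen and to C1, which is the new ketene unit, while C9 is now an alkene carbon bearing chlorine and hydrogen, and the stereocentre is gone.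

The geometries come from B3LYP-D3(BJ)/def2-SVP; the barriers, electronic energies in the gas phase, count from the minimum at the reactant end of the path.

This step's barrier is 24.1 kcal/mol at M06-2X/def2-TZVP and 24.8 kcal/mol at ωB97M-V/def2-TZVP: it moves by +0.7 kcal/mol.

Eight of ten of the 95 steps of its class computed alike show a move between +0.6 kcal/mol and +1.5 kcal/mol, with a median of +1.0 kcal/mol: this step lies inside that span.

In eight of ten or more of these steps the class's median, added to the barrier at M06-2X/def2-TZVP, gave the barrier at ωB97M-V/def2-TZVP to within 0.5 kcal/mol: on a next step of the class computed alike allow for that much.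

For this step the sum is 25.1 kcal/mol and the barrier at ωB97M-V/def2-TZVP 24.8 kcal/mol: 0.3 kcal/mol apart, within the allowance; with nothing added the two barriers lie 0.7 kcal/mol apart; this step is one of the 95 steps counted.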